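`CC(=O)[C:2]#[N+:8][O-:6].COC[C:3](C)=[S:5]`

Any synthetic chemist reads the drawing before the numbers. In the left-hand partner, C2 carries an acetyl group, so a carbonyl carbon is bonded directly to the reacting carbon. C2 is drawn with a triple bond to N8, N8 bears the formal plus charge, and O6 bears the formal minus charge. In the right-hand partner, C3 carries a methyl group and a methoxymethyl group, and C3 is drawn with a double bond to S5. The full drawing is `CC(=O)[C:2]#[N+:8][O-:6].COC[C:3](C)=[S:5]>>COC[C@:3]1(C)[O:6][N:8]=[C:2](C(C)=O)[S:5]1`.

Read across the arrow, two new bonds are needed: C2-S5 forms and O6-C3 forms. S5-C3 drops to a single bond. C2-N8 is drawn triple on the left and double on the right. The product as drawn holds a five-membered ring, with oxygen and sulfur on the same ring carbon. In that product C3 holds four different groups: methyl, methoxymethyl, O6 and S5.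

As drawn, from left to right, this step is a 1,3-dipolar cycloaddition of a nitrile oxide to a thiocarbonyl group.

Anyone planning this step still has three things to find out: where the transition state lies, how high the climb is, and how much energy the whole step releases. A word on the numbers: what follows is electronic energy at B3LYP-D3(BJ)/def2-SVP in the gas phase wherever nothing else is named, with each barrier counted from the complex of the two partners. For the bonds, bond orders are Wiberg bond orders in the IAO basis and charges are IAO charges. The four atoms to watch are C2, S5, O6 and C3.

Where does the transition state lie? The transition state comes at 36% of the stretch of the path in which the bonds change. At that spot, look at C2-S5 and O6-C3: at 36% of the stretch of the path in which the bonds change the electronic energy at B3LYP-D3(BJ)/def2-SVP in the gas phase is 7.4 kcal/mol above the complex of the two partners, with C2-S5 at 2.46 Å (bond order 0.27), O6-C3 at 2.34 Å (0.20). And judged by the bonds themselves, how far along is it? Judged by how far the bond changes have come at the transition state, 24% on average (under 40% early, over 60% late), the transition state is early; the per cent of the stretch says where it lies on the way, which is another measure.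

How high is the climb? The calculation gives a barrier of 7.4 kcal/mol in electronic energy above the complex of the two partners at B3LYP-D3(BJ)/def2-SVP in the gas phase. Right beside it stands a barrier of 9.6 kcal/mol in electronic energy above the complex of the two partners at ωB97M-V/def2-TZVP//B3LYP-D3(BJ)/def2-SVP in the gas phase.

The path runs in one stage.

What do C2-S5 and O6-C3 look like toward the close of the stretch in which they change? At 96% of the stretch of the path in which the bonds change the electronic energy at B3LYP-D3(BJ)/def2-SVP in the gas phase is 23.9 kcal/mol below the complex of the two partners, with C2-S5 at 1.88 Å (bond order 0.97), O6-C3 at 1.57 Å (0.83). The point at 96% of that stretch is not the path's end: its energy stands 6.4 kcal/mol above the minimum at the product end of the path. The calculation puts the whole path at a reaction energy in electronic energy between the minima at the two ends of the path at B3LYP-D3(BJ)/def2-SVP in the gas phase that comes to -30.3 kcal/mol. For steps of this kind the more reliable ωB97M-V/def2-TZVP puts the reaction energy about 10 kcal/mol lower than B3LYP-D3(BJ)/def2-SVP does, which would make it about -40 kcal/mol for this step.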